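The drawing `C/[N:2]=[C:7](\C)[O:6][c:5]1ccccc1-c1ccco1>>C[N:2]([C:7](C)=[O:6])[c:5]1ccccc1-c1ccco1` places a methyl group on N2 and a second methyl group on C7, and C7 also carries O6. O6 is bonded in turn to C5, a carbon of a benzene ring, and the ring carbon beside C5 bears a furan ring, attached through the furan carbon next to the furan oxygen. The furan ring has five atoms, one of them oxygen, and the benzene ring has six. The reactant is an imidate: N2 is double-bonded to C7, and C7 reaches the aryl group through O6. N2 carries only two substituents, the methyl group and C7, and no aryl group. C5 has its two ring neighbours and O6 as its only partners. In the reaction the aryl group moves from oxygen to nitrogen. C5-O6 breaks and C5-N2 forms, at the same ring carbon. At C7 the bonding changes as well: O6-C7 rises to a double bond, and C7-N2 drops to a single bond. The new bonds leave a tertiary amide, in which C7 is a carbonyl carbon and N2 bears three carbons: its methyl carbon, C7 and C5. Of this reaction's class 36 reactions are computed by us and summarised on a card (the numbers of one class's reactions, counted together); each is, as drawn, a Chapman rearrangement; without exception they start from an aryl or pyridin-2-yl N-methylimidate, a phenyl acetimidate with an aryl or furyl group on nitrogen, or phenyl N-(3-methoxyphenyl)formimidate, with a second aromatic ring on the imidoyl carbon, on the ring that shifts or on nitrogen. At ωB97M-V/def2-TZVP//B3LYP-D3(BJ)/def2-SVP in the gas phase, all energies are electronic; a barrier counts from the minimum at the reactant end of the path. The card's median barrier is 41.0 kcal/mol, and eight of ten of its barriers lie between 39.4 kcal/mol and 44.5 kcal/mol. The card checks itself: one member is left out and estimated by the median of the rest, and so each in turn; the mean miss is 1.8 kcal/mol, and 53% of the members are met within two kcal/mol. The estimate for this reaction is 41.2 kcal/mol: the median of the members beside it. Computed for this reaction itself, the barrier is 38.7 kcal/mol. Against the card's middle eight tenths this barrier lies under the span's lower end. The estimate is 2.5 kcal/mol too high; this miss is larger than the card's mean error, 1.8 kcal/mol. At the saddle point, the card has C5-N2 between 1.81 Å and 1.89 Å in eight of ten reactions and estimates 1.84 Å; calculated: 1.79 Å; the card has C5-O6 between 1.69 Å and 1.79 Å in eight of ten reactions and estimates 1.71 Å; calculated: 1.66 Å.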